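`c1ccc([C:3]#[N+:5][S-:1])cc1.Clc1cccc([C:9]#[CH:2])c1`

Bonds to make: C3-C9 and S1-C2. Bonds drawn as breaking: none. The whole step as drawn: `c1ccc([C:3]#[N+:5][S-:1])cc1.Clc1cccc([C:9]#[CH:2])c1>>Clc1cccc(-[c:9]2[c:3](-c3ccccc3)[n:5][s:1][cH:2]2)c1`. As drawn, from left to right, this step is a 1,3-dipolar cycloaddition of a nitrile sulfide to an alkyne.

Reading the left side. In the sulfur-bearing reactant a phenyl ring is attached to C3, C3 is triply bonded to N5, and N5 is bonded to S1. N5 carries the formal plus charge and S1 the formal minus. In the alkyne the triple bond runs between C9 and C2: C9 bears the chlorophenyl ring, and C2 is the terminal carbon with its one hydrogen. C3 and S1 are the two ends of a chain of three atoms with N5 in the middle, and C9 and C2 are the two ends of the triple bond. The drawing fixes the pairing: C3 has to be joined to the substituted carbon C9, and S1 to the terminal carbon C2.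

On the right side, the product holds a five-membered ring. Going round it one meets S1, N5, C3, C9 and C2. The phenyl ring stays on C3, the chlorophenyl ring on C9 and the hydrogen on C2. C3 and N5 stay bonded, and so do C9 and C2, now as ring neighbours.

Three things to pin down along the path: where the transition state lies, how high it stands, and how far the forming bonds have come there.

For these notes, unless something else is named, an energy here is an electronic energy at B3LYP-D3(BJ)/def2-SVP in the gas phase and a barrier is counted from the complex of the two partners. Likewise, the bond orders are of Wiberg's kind, in the IAO basis and the charges are IAO charges.

The atoms to watch are C3 and C9 on one side, S1 and C2 on the other. 25% into the stretch of the path in which the bonds change, the electronic energy at B3LYP-D3(BJ)/def2-SVP in the gas phase stands at 14.9 kcal/mol above the complex of the two partners; C3-C9 is 2.49 Å long (bond order 0.15), S1-C2 is 2.53 Å long (0.27).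

Where does the transition state lie? The transition state is reached at 31% of the stretch of the path in which the bonds change.

And how high does it stand? In the calculation there is a barrier that comes to 15.4 kcal/mol above the complex of the two partners, in electronic energy at B3LYP-D3(BJ)/def2-SVP in the gas phase, beside a barrier that comes to 17.5 kcal/mol above the complex of the two partners, in electronic energy at ωB97M-V/def2-TZVP//B3LYP-D3(BJ)/def2-SVP in the gas phase.

How far have the forming bonds come at that point? Early or late is judged here by the bond orders: on average the two forming bonds have come 22% of their way at the transition state (early under 40%, late over 60%), which makes it early; the place on the way, in per cent of the stretch, is a second measure.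

The path runs in one stage.

Now back to C3-C9 and S1-C2, on the other side of the transition state: 96% into the stretch of the path in which the bonds change, the electronic energy at B3LYP-D3(BJ)/def2-SVP in the gas phase stands at 48.1 kcal/mol below the complex of the two partners; C3-C9 is 1.51 Å long (bond order 1.12), S1-C2 is 1.87 Å long (1.12).

The path goes on beyond the point at 96% of that stretch: the energy there is still 18.2 kcal/mol above the minimum at the product end of the path. The calculation gives a reaction energy that comes to -66.3 kcal/mol between the minima at the two ends of the path, in electronic energy at B3LYP-D3(BJ)/def2-SVP in the gas phase. B3LYP-D3(BJ)/def2-SVP puts this step's reaction energy too high: on the same geometries ωB97M-V/def2-TZVP gives -76.3 kcal/mol.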